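`C/[N:6]=[N+:4](\C)[N-:8]C(=O)C(F)(F)F.c1cncc([C:1]#[CH:7])c1>>C[N:6]1[N:4](C)[N:8](C(=O)C(F)(F)F)[C:1](c2cccnc2)=[CH:7]1`

`CC(=O)[N-:8]/[N+:4](C)=[N:6]/C.c1cncc([C:1]#[CH:7])c1>>CC(=O)[N:8]1[N:4](C)[N:6](C)[CH:7]=[C:1]1c1cccnc1`

The pair shown is made of two reactions of a single class: from left to right as drawn, a 1,3-dipolar cycloaddition of an azimine to an alkyne each time.

Same in both members: the alkyne on the left-hand side, with the pyridine ring on C1 and a hydrogen on C7. Next to it stands the azimine, a chain of three nitrogens, N6, N4 and N8, with a methyl group on N6 and another on N4. N6-N4 is drawn as a double bond there, N4 carries a formal plus and N8 a formal minus. The right-hand side of each reaction is a single molecule with a five-membered ring made of N6, N4, N8, C1 and C7.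

Reading left to right, the right-hand side has two new bonds: N6-C7 forms and N8-C1 forms. N6-N4 drops to a single bond. C7-C1, triple on the left, is a double bond on the right. The formal charges on N4 and N8 are gone, and no connection between two atoms is lost outright.

The one group that changes is the acyl group on N8: trifluoroacetyl in the trifluoroacetyl member, acetyl in the acetyl member. On both sides of each reaction it sits directly on N8, an atom that takes up one of the new bonds. Its carbonyl carbon is the atom bonded to N8. The carbon beyond that one carries three fluorines in the trifluoroacetyl member and three hydrogens in the acetyl member.

The four numbers rest on the structures optimised at B3LYP-D3(BJ)/def2-SVP; what is compared throughout is the electronic reaction energy in the gas phase; one definition serves both members: right-hand side less left-hand side, taken between the separate, relaxed molecules of the two sides; two reaction energies within 1.0 kcal/mol of each other are too close to call; otherwise the more negative one is named as the lower.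

At B3LYP-D3(BJ)/def2-SVP the trifluoroacetyl member shows a reaction energy of -64.3 kcal/mol, the acetyl member one of -66.0 kcal/mol; the two differ by 1.7 kcal/mol, with the acetyl member the lower.

The trifluoroacetyl member's reaction energy at ωB97M-V/def2-TZVP amounts to -61.2 kcal/mol, the acetyl member's to -64.2 kcal/mol; the difference comes to 3.0 kcal/mol, and the lower value belongs to the acetyl member.

The difference, the acetyl member's reaction energy less the trifluoroacetyl member's, is itself a reaction energy: that of a formal exchange, the acetyl member's reaction run forwards and the trifluoroacetyl member's run backwards.

As the level changes, the trifluoroacetyl member's reaction energy shifts by +3.1 kcal/mol, the acetyl member's by +1.8 kcal/mol; the difference reads -1.7 kcal/mol at B3LYP-D3(BJ)/def2-SVP and -3.0 kcal/mol at ωB97M-V/def2-TZVP and so changes by 1.3 kcal/mol.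

In this class, where 570 pairs of 377 reactions are counted, the median sizes are 1.6 kcal/mol for the shift of a reaction energy and 1.1 kcal/mol for the change of a difference; in eight pairs out of ten the change stays at 2.0 kcal/mol or less; ranking is possible at B3LYP-D3(BJ)/def2-SVP for 447 pairs: at ωB97M-V/def2-TZVP the ranking comes out the same in 417, opposite in 1, too close to call in 29; this pair is part of that count.

Looking ahead to the next pair of this class, estimate the difference at ωB97M-V/def2-TZVP by the one at B3LYP-D3(BJ)/def2-SVP; eight times out of ten the two lie within 2.0 kcal/mol; in 417 of the 447 ranked pairs the lower member stays the same; single reaction energies are shifted more, but less than twice as much: 1.6 kcal/mol against 1.1 kcal/mol in the median; whether either level is right in itself, these counts do not say.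

Carried over unchanged, this pair's difference would be off by 1.3 kcal/mol, within the 2.0 kcal/mol allowed; and the acetyl member keeps the lower reaction energy from B3LYP-D3(BJ)/def2-SVP to ωB97M-V/def2-TZVP.

How often such an estimate holds was counted on some computed cases of the class; for further cases it may hold less often.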